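Take the left-hand side and see what sits on the reacting atoms. You have `COC[NH2+:7][BH3-:8]`, in which N7 carries a positive formal charge, a methoxymethyl group, the boron atom B8, the hydrogen H7 and another hydrogen. B8 carries a negative formal charge, H8 and two other hydrogens. The partner is `COC[C:1](C)=[O:4]`. Here C1 is a carbonyl carbon, doubly bonded to the oxygen O4, and it bears a methyl group and a methoxymethyl group. Written out in full, the reaction is `COC[NH2+:7][BH3-:8].COC[C:1](C)=[O:4]>>COC[NH:7][BH2:8].COC[C@@H:1](C)[OH:4]`.

As drawn, from left to right, this step is a transfer of two hydrogens from an amine borane to a carbonyl group.

Compare the two sides and you see that H7 has moved from N7 to O4, and H8 from B8 to C1. So two bonds form, H7-O4 and H8-C1, and two break, H7-N7 and B8-H8. C1-O4 drops to a single bond. The formal charges on N7 and B8 are gone on the right-hand side. What the drawing leaves open is the place of the transition state on the path, its height and the order of the bond changes.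

What follows is electronic energy at B3LYP-D3(BJ)/def2-SVP in the gas phase, with each barrier counted from the complex of the two partners, wherever nothing else is named. Bond orders are Wiberg bond orders in the IAO basis.

Now follow the path, and keep your eye on H7 and H8. Once 25% of the stretch of the path in which the bonds change lies behind, the electronic energy at B3LYP-D3(BJ)/def2-SVP in the gas phase has come to 10.1 kcal/mol above the complex of the two partners; H7-O4 measures 1.50 Å (bond order 0.18), H8-C1 measures 1.70 Å (0.16), H7-N7 measures 1.07 Å (0.71), B8-H8 measures 1.25 Å (0.78).

Where does the transition state lie? The transition state comes at 37% of the stretch of the path in which the bonds change. How high is that point, then? The climb comes out as a 12.4 kcal/mol barrier in electronic energy above the complex of the two partners at B3LYP-D3(BJ)/def2-SVP in the gas phase. Beside it stands a 16.3 kcal/mol barrier in electronic energy above the complex of the two partners at ωB97M-V/def2-TZVP//B3LYP-D3(BJ)/def2-SVP in the gas phase.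

Would you call this transition state early or late? Early or late is judged here by the bond orders: on average the four forming and breaking bonds have come 38% of their way at the transition state (early under 40%, late over 60%), which makes it early; the place on the way, in per cent of the stretch, is a second measure.

Now take H7, the atom moving between N7 and O4. Do H7-O4 and H7-N7 change together or one after the other? Along the path H7-O4 and H7-N7 change together.

And how do the two bonds of H8 stand against each other at the transition state? At the transition state, B8-H8 and H8-C1 are about equally far along. Along the path the bonds change in one stage.

Go on now to O4 and C1, and look at what each of them holds. Once 97% of the stretch of the path in which the bonds change lies behind, the electronic energy at B3LYP-D3(BJ)/def2-SVP in the gas phase has come to 9.2 kcal/mol below the complex of the two partners; H7-O4 measures 0.97 Å (bond order 0.81), H8-C1 measures 1.11 Å (0.86), H7-N7 measures 1.98 Å (0.06), B8-H8 measures 1.91 Å (0.07).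

From the point at 97% of that stretch the energy has 4.8 kcal/mol yet to fall to the minimum at the product end of the path. For the whole step the calculation finds a reaction energy that comes to -14.0 kcal/mol in electronic energy between the minima at the two ends of the path at B3LYP-D3(BJ)/def2-SVP in the gas phase.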